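Student: When I quote a barrier for this fragmentation, how far does the number depend on the level that I name with it?

Let us look at the bonds that have to be made and broken. In `C[N:8]([NH2:6])[CH:2](C)[C:3](=O)O` the carbon C2 carries a methyl group, the carboxylic acid carbon C3 and the nitrogen N8; N8 in turn carries a methyl group and the terminal nitrogen N6, and H6 is one of the hydrogens on N6. The bond C2-C3 breaks. The bond N6-H6 breaks as well. The bond C3-H6 forms. What leaves is formic acid, `O=[CH:3]O`, built from the acid group and the hydrogen that came from N6. What stays is `[H]/[N:6]=[N+:8](/C)[CH-:2]C`, drawn with a negative formal charge on C2 and a positive one on N8, and in this drawing N8-N6 rises to a double bond. Trace the reacting atoms H6, N6, N8, C2 and C3 round: at the saddle point they form a ring of five atoms.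

The saddle point and the minima on both sides were optimised at B3LYP-D3(BJ)/def2-SVP, and each other level is a single point on those structures. Two questions are open. What does the dispersion term do to the barrier? What does the change to M06-2X/def2-TZVP do to it?

For any energy we need a convention: barriers are counted from the minimum at the reactant end of the path; unless something else is named they are given in electronic energy, in the gas phase, at B3LYP-D3(BJ)/def2-SVP.

Take the dispersion term to begin with: at B3LYP-D3(BJ)/def2-SVP, in electronic energy, the D3(BJ) dispersion term moves the barrier, counted from the minimum at the reactant end of the path, by 0.3 kcal/mol, which counts as about the same.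

Now the other level: in electronic energy in the gas phase, the change from B3LYP-D3(BJ)/def2-SVP to M06-2X/def2-TZVP//B3LYP-D3(BJ)/def2-SVP raises the barrier, counted from the minimum at the reactant end of the path, by 6.1 kcal/mol.

With the shifts told, here are the barriers themselves, each tied to the name of its level: the barrier in electronic energy above the minimum at the reactant end of the path in the gas phase, always with the saddle point and the minima on both sides as optimised at B3LYP-D3(BJ)/def2-SVP, comes to 56.2 kcal/mol at B3LYP-D3(BJ)/def2-SVP, 56.5 kcal/mol at B3LYP/def2-SVP and 62.3 kcal/mol at M06-2X/def2-TZVP.

The reaction energies belong in a paragraph of their own, in the same order of levels. The geometry's own level yields a reaction energy of 28.7 kcal/mol in electronic energy between the minima at the two ends of the path at B3LYP-D3(BJ)/def2-SVP in the gas phase. Leaving the dispersion term out, the calculation finds a reaction energy of 27.4 kcal/mol in electronic energy between the minima at the two ends of the path at B3LYP/def2-SVP//B3LYP-D3(BJ)/def2-SVP in the gas phase. The remaining single point comes out as a reaction energy of 31.3 kcal/mol in electronic energy between the minima at the two ends of the path at M06-2X/def2-TZVP//B3LYP-D3(BJ)/def2-SVP in the gas phase.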